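Here is the step as drawn: `O=[N+]([O-])c1cccc(/[CH:3]=[CH:1]/[CH2:4][O:6][CH:2]=[CH2:8])c1>>O=[N+]([O-])c1cccc([C@H:3]([CH2:8][CH:2]=[O:6])[CH:1]=[CH2:4])c1`.

What sits on the reacting atoms? On C3 you find a benzene ring, and that ring carries a nitro group in the meta position. C3 is joined by a double bond to C1, and C1 to the methylene carbon C4. C4 is bonded to the ether oxygen O6, O6 to C2, and C2 by a double bond to the terminal methylene carbon C8. You have an open chain of six atoms, then, with the aryl group on C3 at one end and C8 at the other.

Now compare the right-hand side. What has happened to the chain? C8 is bonded to C3 there, and C4 has parted from O6. So C8-C3 forms and O6-C4 breaks. C2-O6 rises to a double bond and gives an aldehyde group. C4-C1 rises to a double bond and gives a vinyl group on C3. C8-C2 drops to a single bond, and C1-C3 drops to a single bond. C3 now carries the aryl group, the vinyl group and the methylene carbon C8.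

The step drawn here, read from left to right, is a Claisen-type [3,3]-sigmatropic rearrangement of an allyl vinyl or allyl aryl ether, sulfide or amine.

You need the ground rules for the numbers now. Here the level is B3LYP-D3(BJ)/def2-SVP in the gas phase, energies are told in electronic energy and a barrier is measured from the minimum at the reactant end of the path, save where something else is named. By bond order is meant the Wiberg bond order in the IAO basis, by charge the IAO charge.

Where does the transition state lie? The transition state lies at 42% of the stretch of the path in which the bonds change. The reacting atoms form a ring of six atoms there, and its shape is a boat. What do C8-C3 and O6-C4 look like at that point? 42% into the stretch of the path in which the bonds change, the electronic energy at B3LYP-D3(BJ)/def2-SVP in the gas phase stands at 30.9 kcal/mol above the minimum at the reactant end of the path; C8-C3 is 2.45 Å long (bond order 0.27), O6-C4 is 2.04 Å long (0.34). How far have the bond changes come by then? Judged by how far the bond changes have come at the transition state, 46% on average (under 40% early, over 60% late), the transition state is central; the per cent of the stretch says where it lies on the way, which is another measure.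

How high is the climb to this saddle point? The step has a barrier that comes to 30.9 kcal/mol above the minimum at the reactant end of the path, in electronic energy at B3LYP-D3(BJ)/def2-SVP in the gas phase. Beside it stands a barrier that comes to 37.5 kcal/mol above the minimum at the reactant end of the path, in electronic energy at ωB97M-V/def2-TZVP//B3LYP-D3(BJ)/def2-SVP in the gas phase.

Do C8-C3 and O6-C4 change together, or one after the other? Along the path C8-C3 lags behind O6-C4. Where along the way is each of the two half changed? O6-C4 is half changed at 33% of the stretch of the path in which the bonds change, and C8-C3 is half changed at 60% of that stretch. The path runs in one stage.

Now stay with C8-C3 and O6-C4 and go on along the path. 96% into the stretch of the path in which the bonds change, the electronic energy at B3LYP-D3(BJ)/def2-SVP in the gas phase stands at 7.9 kcal/mol above the minimum at the reactant end of the path; C8-C3 is 1.75 Å long (bond order 0.86), O6-C4 is 2.51 Å long (0.02). At 96% of that stretch the path is not yet at its end: the energy there lies 19.0 kcal/mol above the minimum at the product end of the path. The step has a reaction energy that comes to -11.1 kcal/mol between the minima at the two ends of the path, in electronic energy at B3LYP-D3(BJ)/def2-SVP in the gas phase.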